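The question is what barriers the four cycloaddition paths between the diene `[CH2:2]=[CH:8][C:3](=[CH2:7])Br` and `[CH2:5]=[C:9]1CC(=O)OC1=O` show, and what sets their transition states apart.

In the diene, bromine sits on the inner carbon C3. C3 is double-bonded to the terminal methylene C7 and single-bonded to the second inner carbon C8, and C8 is double-bonded to the terminal methylene C2. C7 is thus the terminus on the bromine-bearing carbon, and C2 is the terminus on the carbon that bears hydrogen. The partner is a five-membered cyclic anhydride, and its reacting double bond lies outside the ring. That bond runs from C5, a bare methylene end, to the ring carbon C9, which carries a ring carbonyl group and the ring methylene group.

On all four paths, the reacting atoms form a ring of six atoms at the transition state. C8-C3 rises to a double bond, and C2-C8, C3-C7 and C9-C5 each drop to a single bond. The fork lies in which ends meet. On the para paths C2-C9 and C7-C5 form, giving `O=C1C[C@@:9]2([CH2:2][CH:8]=[C:3](Br)[CH2:7][CH2:5]2)C(=O)O1` on the exo para path and `O=C1C[C@:9]2([CH2:2][CH:8]=[C:3](Br)[CH2:7][CH2:5]2)C(=O)O1` on the endo para path. These drawings are mirror images, and each path gives both enantiomers. On the meta paths C2-C5 and C7-C9 form, and the exo meta and endo meta paths both give `O=C1C[C@]2(CCC=C(Br)C2)C(=O)O1`. Each pairing thus goes by two names, exo and endo, with the same bonds changing.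

From the structures one would expect the bromine to push electron density toward C7 and to make C7 the more nucleophilic end of the diene. The forecaster reasoned that C5 would be the electron-poor end of the partner. The forecaster argued that the para pairing would match these two ends and would also set the substituted C9 against the terminus C2. The forecaster judged that both para paths should lie below both meta paths. On orientation, it expected that the anhydride carbonyl would give a slight attraction on the endo approach, and that endo would lie below exo in both pairings. The forecaster expected that the barriers would rise from endo para through exo para and endo meta to exo meta.

Energies are given in electronic energy at ωB97M-V/def2-TZVP//B3LYP-D3(BJ)/def2-SVP in the gas phase, unless something else is named, and a barrier is counted from the separated molecules. Concerning the sequence of the four paths, the blind forecast that the barriers would rise in the order the endo para path, the exo para path, the endo meta path and the exo meta path does not hold: in rising order of the barrier in electronic energy above the separated molecules at ωB97M-V/def2-TZVP//B3LYP-D3(BJ)/def2-SVP in the gas phase: the exo para path, 16.1 kcal/mol, and the endo para path, 16.5 kcal/mol, and the exo meta path, 16.6 kcal/mol, about the same; the endo meta path, 18.0 kcal/mol.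

The transition states come next. The bond orders are of Wiberg's kind, in the IAO basis and the charges are IAO charges, at B3LYP-D3(BJ)/def2-SVP. The transition state is early in all four paths.

Take the para paths, with C2-C9 and C7-C5 as the forming bonds. On average the two forming bonds stand at 35% of their change in bond order at the transition state of the exo para path, and at the transition state of the exo para path, C2-C9 is less advanced than C7-C5. On average the two forming bonds stand at 34% of their change in bond order at the transition state of the endo para path, and at the transition state of the endo para path, C7-C5 is further along than C2-C9.

The meta paths have C2-C5 and C7-C9 as the forming bonds. On average the two forming bonds stand at 35% of their change in bond order at the transition state of the exo meta path, and at the transition state of the exo meta path, C2-C5 is further along than C7-C9. On average the two forming bonds stand at 35% of their change in bond order at the transition state of the endo meta path, and at the transition state of the endo meta path, C2-C5 is further along than C7-C9.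

Now the two carbons of the partner's reacting bond. The calculation has C9 with a charge of -0.08 e at the transition state of the exo para path and C5 with a charge of -0.24 e. The exo meta saddle point has C9 with a charge of -0.07 e at the transition state of the exo meta path and C5 with a charge of -0.25 e.

How do the barriers stand pair by pair? The barrier in electronic energy above the separated molecules at ωB97M-V/def2-TZVP//B3LYP-D3(BJ)/def2-SVP in the gas phase of the exo para path and that of the endo para path lie 0.4 kcal/mol apart, which counts as about the same. The exo para path and the endo para path lie too close to name a winner. The barrier in electronic energy above the separated molecules at ωB97M-V/def2-TZVP//B3LYP-D3(BJ)/def2-SVP in the gas phase of the exo para path and that of the exo meta path lie 0.5 kcal/mol apart, which counts as about the same. Turning to the endo meta path, the barrier in electronic energy above the separated molecules at ωB97M-V/def2-TZVP//B3LYP-D3(BJ)/def2-SVP in the gas phase of the exo para path lies 1.9 kcal/mol below that of the endo meta path. The four barriers span a range of 1.9 kcal/mol between the lowest and the highest value of the barrier in electronic energy above the separated molecules at ωB97M-V/def2-TZVP//B3LYP-D3(BJ)/def2-SVP in the gas phase in the series.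

What of the balance between the two forming bonds? In rising order of the synchronicity at the transition state: the endo para path, 0.64, and the exo para path, 0.66, about the same; the endo meta path, 0.73, and the exo meta path, 0.76, about the same.

The product side remains to be read. Across the four paths, in rising order of the reaction energy in electronic energy between the separate, relaxed molecules of the two sides at ωB97M-V/def2-TZVP//B3LYP-D3(BJ)/def2-SVP in the gas phase: the exo para path, -48.8 kcal/mol, and the endo meta path, -48.5 kcal/mol, and the exo meta path, -48.5 kcal/mol, about the same; the endo para path, -47.4 kcal/mol. The gap between the mirror-image products of the exo para and endo para paths can only come from the conformers computed.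

One further set of barriers stays to be named. The exo para path has a barrier of 8.8 kcal/mol in electronic energy above the separated molecules at B3LYP-D3(BJ)/def2-SVP in the gas phase on the exo para path. The endo para path shows a barrier of 9.1 kcal/mol in electronic energy above the separated molecules at B3LYP-D3(BJ)/def2-SVP in the gas phase on the endo para path. The exo meta path comes to a barrier of 9.5 kcal/mol in electronic energy above the separated molecules at B3LYP-D3(BJ)/def2-SVP in the gas phase on the exo meta path. The endo meta path has a barrier of 10.8 kcal/mol in electronic energy above the separated molecules at B3LYP-D3(BJ)/def2-SVP in the gas phase on the endo meta path.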